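In `C[C:2](=[CH2:7])[N-:9][N+:3]#[C:5]C#N>>C[C:2]1=[N:9][N:3]=[C:5](C#N)[CH2:7]1` one bond has to be made, C5-C7, and no pair of bonded atoms comes apart. The reactant is an N-vinyl nitrile imine, an open chain that carries two formal charges: N9 bears the negative charge and N3 the positive one, with N3 joined to N9 by a single bond and to C5 by a triple bond. On N9 sits a vinyl group, whose inner carbon C2 bears a methyl group and is double-bonded to the methylene end C7. The nitrile carbon C5 bears a cyano group. As the methylene end C7 closes onto C5, the new bond C5-C7 forms, C2-C7 drops to a single bond, N9-C2 rises to a double bond, and C5-N3 goes from triple to double. The product is a neutral five-membered ring with two adjacent nitrogen atoms and two carbon-nitrogen double bonds. In it, C7 is a ring methylene joining C2 to C5.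

For this reaction's class there is a card (the numbers of one class's reactions, counted together), made from 32 reactions that we computed ourselves; as drawn, each is a 1,5-electrocyclisation of an N-vinyl nitrile imine; these reactions all start from a nitrile imine with a prop-1-en-2-yl group on the end nitrogen and a carbon group on the nitrile carbon or an N-vinyl nitrile imine with a group on the nitrile carbon and none on the vinyl group. All energies here are electronic, at ωB97M-V/def2-TZVP//B3LYP-D3(BJ)/def2-SVP in the gas phase, and a barrier is measured from the minimum at the reactant end of the path. Eight of ten barriers of the card lie between 13.0 kcal/mol and 14.7 kcal/mol; the median is 13.7 kcal/mol. Estimating each member by the median of all the others gives a mean absolute error of 0.6 kcal/mol, and 97% of the members come out within two kcal/mol. The card's estimate for this reaction, made without it, comes to 13.8 kcal/mol. This reaction's calculated barrier is 13.6 kcal/mol. This reaction's barrier falls inside the span of eight of ten of the card's barriers. Estimate and calculation lie 0.2 kcal/mol apart, the estimate too high; on the mean the card errs by 0.6 kcal/mol, so this miss is the smaller. At the saddle point, C5-C7: between 2.40 Å and 2.42 Å in eight of ten of the card's reactions, 2.41 Å by the card's estimate, 2.40 Å in the calculation.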